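`[CH3:1][OH:7].FC(F)[C:4](C1CCCC1)=[O:2]>>[CH2:1]=[O:7].FC(F)[C@@H:4](C1CCCC1)[OH:2]`

`[CH3:1][OH:7].Fc1cc(F)cc([C:4](C(F)F)=[O:2])c1>>[CH2:1]=[O:7].Fc1cc(F)cc([C@@H:4](C(F)F)[OH:2])c1`

Each of the two reactions drawn here, read from left to right, is an uncatalysed transfer of two hydrogens from an alcohol to a carbonyl group.

Both the cyclopentyl member and the 3,5-difluorophenyl member start from the same alcohol, methanol, and in both the partner is a ketone with a difluoromethyl group on its carbonyl carbon. In methanol, C1 is the carbon, O7 the oxygen, H7 the hydrogen on oxygen and H1 one of the three hydrogens on carbon. In the ketone, C4 is the carbonyl carbon and O2 the carbonyl oxygen. The bond changes as drawn are the same for both members. Two bonds form: H1-C4 and H7-O2. Two bonds break: H1-C1 and O7-H7. C1-O7 rises to a double bond, and C4-O2 drops to a single bond.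

The one group that is changed sits directly on C4, an atom that gains a bond. In the cyclopentyl member it is a saturated five-membered carbon ring, joined to C4 through one ring carbon. In the 3,5-difluorophenyl member it is a benzene ring, also joined to C4 through one ring carbon, with a fluorine atom on each of the two meta positions. Methanol becomes formaldehyde in both reactions. The ketone becomes a secondary alcohol: C4 carries the former H1, the oxygen O2 with the former H7 on it, the difluoromethyl group and the changed group.

Gaps of 1.0 kcal/mol or less are left uncalled; both media use one set of geometries, optimised in the gas phase; for either member a barrier is the height above the separated molecules; electronic energy and the level B3LYP-D3(BJ)/def2-SVP apply to every barrier here.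

In the gas phase, the cyclopentyl member has a barrier of 20.1 kcal/mol and the 3,5-difluorophenyl member one of 21.2 kcal/mol; between the two lies a gap of 1.1 kcal/mol, the cyclopentyl member being the lower.

The cyclopentyl member comes to a barrier of 21.1 kcal/mol in a conductor-like polarizable continuum model of toluene, the 3,5-difluorophenyl member to one of 22.3 kcal/mol; the gap is 1.2 kcal/mol, and the lower barrier is the cyclopentyl member's.

Set against the gas phase, the conductor-like model of toluene moves the cyclopentyl member's barrier by +1.0 kcal/mol and the 3,5-difluorophenyl member's by +1.1 kcal/mol; with its sign, as the 3,5-difluorophenyl member's barrier less the cyclopentyl member's, the gap reads +1.1 kcal/mol and then +1.2 kcal/mol: a move of 0.1 kcal/mol.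

Over 257 counted pairs, made of 234 reactions of this class, a single barrier moves by a median of 1.4 kcal/mol, the gap of a pair by a median of 0.2 kcal/mol, signs left aside; eight of ten gaps stay within 0.5 kcal/mol; where the gap is called in the gas phase, in 139 pairs, the order holds in the conductor-like model of toluene in 124, turns in none and is too close to call in 15; the class's count takes in this pair too.

As for a further pair of this class, the gap in the gas phase carries over to the conductor-like model of toluene as it is, within 0.5 kcal/mol in eight cases of ten; against a gap's 0.2 kcal/mol, a barrier's own median move is 1.4 kcal/mol: twice as much or more; none of these numbers says how accurate the continuum model is.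

Worked on this pair: a move of 0.1 kcal/mol, within the allowance of 0.5 kcal/mol; the pair's order holds: the cyclopentyl member has the lower barrier in the gas phase and in the conductor-like model of toluene.

How often such an estimate holds was counted on some computed cases of the class; for further cases it may hold less often.

The gas-phase barriers are better taken from ωB97M-V/def2-TZVP, which on the same geometries gives 29.8 kcal/mol for the cyclopentyl member and 30.4 kcal/mol for the 3,5-difluorophenyl member.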